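How high is the barrier of the step `Brc1ccc([CH2:9][OH:7])cc1.C1CC1[N:1]=[CH2:3]>>Brc1ccc([CH:9]=[O:7])cc1.C1CC1[NH:1][CH3:3]`, and how does that number depend on what is counted and from where?

C9 carries O7, H9, a further hydrogen and the ring with bromine para to it. C3 is a methylene end, double-bonded to N1, and N1 carries the cyclopropyl group. H9 moves from C9 to C3, and H7 moves from O7 to N1. H9-C9 and O7-H7 break, while H9-C3 and H7-N1 form. C9-O7 rises to a double bond and C3-N1 drops to a single bond. As drawn, from left to right, this step is an uncatalysed transfer of two hydrogens from an alcohol to an imine.

From these structures one would expect a costly step, with no metal and no acid present. The forecaster reasoned that the hydrogen on C9 would have to leave a neutral, saturated carbon whose oxygen still bore its proton. It expected positive character on C9 and O7 to be poorly stabilised until that proton had nearly gone. The forecaster thought the aryl ring would help at C9, and that the para bromine would change this only slightly. The forecaster judged that lengthening two bonds to hydrogen at once would be costly. On the energy of the reaction, the forecaster reasoned that turning the alcohol into the aldehyde would be uphill. It expected turning the imine into the amine to be downhill by a slightly greater amount. Conjugation of the aldehyde with the ring should favour the products, and the lost conjugation at the imine should cost a little. The forecaster concluded that the products would lie below the reactants.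

The setting, unless another is named: electronic energy, ωB97M-V/def2-TZVP//B3LYP-D3(BJ)/def2-SVP, the gas phase, with a barrier measured from the separated molecules. The calculation gives a barrier of 27.7 kcal/mol at ωB97M-V/def2-TZVP//B3LYP-D3(BJ)/def2-SVP in the gas phase, in electronic energy, above the separated molecules. The blind forecast of 37.0 kcal/mol for the barrier in electronic energy above the separated molecules at ωB97M-V/def2-TZVP//B3LYP-D3(BJ)/def2-SVP in the gas phase proved 9.3 kcal/mol too high.

Zero-point energy is the vibrational energy that a molecule keeps even at absolute zero. With that term included, the step shows a barrier of 25.2 kcal/mol at ωB97M-V/def2-TZVP//B3LYP-D3(BJ)/def2-SVP in the gas phase, in electronic energy with zero-point energy, above the separated molecules. Enthalpy brings a barrier of 24.6 kcal/mol at ωB97M-V/def2-TZVP//B3LYP-D3(BJ)/def2-SVP in the gas phase, in enthalpy, above the separated molecules. Passing to free energy, one reaches a barrier of 37.2 kcal/mol at ωB97M-V/def2-TZVP//B3LYP-D3(BJ)/def2-SVP in the gas phase, in free energy (harmonic, 1 atm), above the separated molecules. The treatment of low modes then gives a barrier of 38.7 kcal/mol at ωB97M-V/def2-TZVP//B3LYP-D3(BJ)/def2-SVP in the gas phase, in free energy (low modes after Grimme, 1 atm), above the separated molecules. A change of standard state leads to a barrier of 36.8 kcal/mol at ωB97M-V/def2-TZVP//B3LYP-D3(BJ)/def2-SVP in the gas phase, in free energy (low modes after Grimme, 1 M), above the separated molecules.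

The count can also start from the complex of the two molecules. That zero brings a barrier of 37.5 kcal/mol at ωB97M-V/def2-TZVP//B3LYP-D3(BJ)/def2-SVP in the gas phase, in electronic energy, above the complex of the two partners. Its free-energy counterpart is a barrier of 34.6 kcal/mol at ωB97M-V/def2-TZVP//B3LYP-D3(BJ)/def2-SVP in the gas phase, in free energy (low modes after Grimme, 1 M), above the complex of the two partners.

The path ends with a -5.6 kcal/mol reaction energy at ωB97M-V/def2-TZVP//B3LYP-D3(BJ)/def2-SVP in the gas phase, in electronic energy, between the minima at the two ends of the path. The separated molecules show a -9.9 kcal/mol reaction energy at ωB97M-V/def2-TZVP//B3LYP-D3(BJ)/def2-SVP in the gas phase, in electronic energy, between the separate, relaxed molecules of the two sides. The blind forecast of -4.0 kcal/mol for the reaction energy in electronic energy between the separate, relaxed molecules of the two sides at ωB97M-V/def2-TZVP//B3LYP-D3(BJ)/def2-SVP in the gas phase proved 5.9 kcal/mol too high.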